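On the board we have `C[SiH:9](C)[O:3]/[CH:6]=[CH:8]\[C:7](c1ccccc1F)=[O:4]>>C[SiH:9](C)[O:4]/[C:7](c1ccccc1F)=[CH:8]\[CH:6]=[O:3]`. On the left, a silicon bearing two methyl groups and one hydrogen sits on O3, and O3 sits on C6. C6 is joined by a double bond to C8, and C8 is joined to C7. C7 carries the ketone oxygen O4 and a phenyl ring with an ortho fluorine.

As drawn, from left to right, this step is a 1,5-shift of a silyl group between the two oxygens of a silyl enol ether of a 1,3-dicarbonyl compound.

Reading across the arrow, O4-Si9 forms and O3-Si9 breaks. C7-C8 and C6-O3 each rise to a double bond, while O4-C7 and C8-C6 each drop to a single bond.

What might we ask of this before any numbers? The forecaster reasoned that silicon readily accepts a fifth ligand. It pictured silicon sliding between the oxygens in a roughly trigonal bipyramidal arrangement with both oxygens apical. The forecaster thought the hydrogen on silicon would make this easier than a third methyl group would. The forecaster expected a barrier below that of a typical carbon shift.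

The forecaster reasoned that the reactant ketone should be especially stabilized by conjugation with the ring and the enol ether. It argued that an aldehyde carbonyl should be a weaker sink than an aryl ketone carbonyl. The forecaster expected the ring to twist out of conjugation in the product. The forecaster assumed a similar silicon-oxygen bond on both sides, and it expected a mildly uphill step.

Now we fix our convention: barriers are counted from the reactant at its lowest located minimum; unless something else is named they are given in electronic energy, in the gas phase, at ωB97M-V/def2-TZVP//B3LYP-D3(BJ)/def2-SVP. The calculation arrives at a barrier of 7.4 kcal/mol in electronic energy above the reactant at its lowest located minimum at ωB97M-V/def2-TZVP//B3LYP-D3(BJ)/def2-SVP in the gas phase. The blind forecast of 22.0 kcal/mol for the barrier in electronic energy above the reactant at its lowest located minimum at ωB97M-V/def2-TZVP//B3LYP-D3(BJ)/def2-SVP in the gas phase was 14.6 kcal/mol too high.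

Let us walk through the kinds of energy. With the zero-point term included, we write down a barrier of 7.4 kcal/mol in electronic energy with zero-point energy above the reactant at its lowest located minimum at ωB97M-V/def2-TZVP//B3LYP-D3(BJ)/def2-SVP in the gas phase. Going from electronic energy to electronic energy with zero-point energy at B3LYP-D3(BJ)/def2-SVP in the gas phase moves the barrier, counted from the reactant at its lowest located minimum, by 0.0 kcal/mol, which counts as about the same.

The enthalpy of activation is the heat content of the saddle point minus that of the reactant, with vibrational energy and the pressure-volume term counted in. Here we have a barrier of 6.6 kcal/mol in enthalpy above the reactant at its lowest located minimum at ωB97M-V/def2-TZVP//B3LYP-D3(BJ)/def2-SVP in the gas phase. Going from electronic energy to enthalpy at B3LYP-D3(BJ)/def2-SVP in the gas phase moves the barrier, counted from the reactant at its lowest located minimum, by 0.8 kcal/mol, which counts as about the same.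

Next on the board comes a barrier of 9.2 kcal/mol in free energy (harmonic, 1 atm) above the reactant at its lowest located minimum at ωB97M-V/def2-TZVP//B3LYP-D3(BJ)/def2-SVP in the gas phase. Going from electronic energy to free energy (harmonic, 1 atm) at B3LYP-D3(BJ)/def2-SVP in the gas phase raises the barrier, counted from the reactant at its lowest located minimum, by 1.8 kcal/mol. Treating the low modes differently, we write a barrier of 8.5 kcal/mol in free energy (low modes after Grimme, 1 atm) above the reactant at its lowest located minimum at ωB97M-V/def2-TZVP//B3LYP-D3(BJ)/def2-SVP in the gas phase. Going from electronic energy to free energy (low modes after Grimme, 1 atm) at B3LYP-D3(BJ)/def2-SVP in the gas phase raises the barrier, counted from the reactant at its lowest located minimum, by 1.1 kcal/mol.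

Now we switch the standard state, and we have a barrier of 9.2 kcal/mol in free energy (harmonic, 1 M) above the reactant at its lowest located minimum at ωB97M-V/def2-TZVP//B3LYP-D3(BJ)/def2-SVP in the gas phase. Beside it we put a barrier of 8.5 kcal/mol in free energy (low modes after Grimme, 1 M) above the reactant at its lowest located minimum at ωB97M-V/def2-TZVP//B3LYP-D3(BJ)/def2-SVP in the gas phase.

Where does the count start? A second zero gives us a barrier of 7.4 kcal/mol in electronic energy above the minimum at the reactant end of the path at ωB97M-V/def2-TZVP//B3LYP-D3(BJ)/def2-SVP in the gas phase.

Where does the step lead? We find a 0.8 kcal/mol reaction energy in electronic energy between the minima at the two ends of the path at ωB97M-V/def2-TZVP//B3LYP-D3(BJ)/def2-SVP in the gas phase. We also have a 0.4 kcal/mol reaction energy in electronic energy between the minima at the two ends of the path at B3LYP-D3(BJ)/def2-SVP in the gas phase. We add a 0.7 kcal/mol reaction energy in electronic energy between the separate, relaxed molecules of the two sides at ωB97M-V/def2-TZVP//B3LYP-D3(BJ)/def2-SVP in the gas phase. The blind forecast of 4.0 kcal/mol for the reaction energy in electronic energy between the separate, relaxed molecules of the two sides at ωB97M-V/def2-TZVP//B3LYP-D3(BJ)/def2-SVP in the gas phase was 3.3 kcal/mol too high.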